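Notes on one change at the imine carbon. Drawn for the cyclopropyl member, the reaction is `C[C:2]([CH:6]=[CH2:4])=[CH2:5].C/[N:7]=[CH:1]/C1CC1>>C[C:2]1=[CH:6][CH2:4][C@H:1](C2CC2)[N:7](C)[CH2:5]1`. The diene `[CH2:4]=[CH:6][C:2](=[CH2:5])C` has its methyl group on C2, and C2 is bonded to the methylene end C5 and to C6. The other methylene end, C4, hangs on C6. The imine `C/[N:7]=[CH:1]/C1CC1` has a methyl group on N7 and the cyclopropyl group, a three-membered carbon ring, on C1. C4-C1 and C5-N7 form in the same step. C1-N7 drops to a single bond, C2-C5 and C4-C6 drop to single bonds, and C6-C2 rises to a double bond. The product `CC1=CC[C@H](C2CC2)N(C)C1` has a six-membered ring containing the nitrogen.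

The second member keeps the diene and the methyl group on N7. Its imine is `C/[N:7]=[CH:1]/C1OCCO1`. The group on C1 is now 1,3-dioxolan-2-yl, a five-membered ring whose attachment carbon bears two oxygens. The change therefore sits directly on an atom that gains a bond.

The forecaster reasoned that the two oxygens would pull electron density out of the carbon-nitrogen double bond and lower its empty orbital. The forecaster expected this to improve the match with the diene. The forecaster thought the bent bonds of the cyclopropyl group would act as a mild donor and raise that orbital. The forecaster expected the 1,3-dioxolan-2-yl member to have the lower barrier and guessed the width of the gap.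

What follows is electronic energy at ωB97M-V/def2-TZVP on geometries from B3LYP-D3(BJ)/def2-SVP in the gas phase, with each barrier counted from the separated molecules, wherever nothing else is named. The members are compared by their endo transition states, and the exo ones are left out. On the order of the two members, the blind forecast that the 1,3-dioxolan-2-yl member would have the lower barrier holds: the barrier in electronic energy above the separated molecules at ωB97M-V/def2-TZVP//B3LYP-D3(BJ)/def2-SVP in the gas phase for the cyclopropyl member, 30.0 kcal/mol, is higher than that for the 1,3-dioxolan-2-yl member, 26.1 kcal/mol. The blind forecast of 2.0 kcal/mol for the gap by which the 1,3-dioxolan-2-yl member would lie below the other, both barriers taken in electronic energy above the separated molecules at ωB97M-V/def2-TZVP//B3LYP-D3(BJ)/def2-SVP in the gas phase, came out 1.9 kcal/mol too small, which counts as a hit. Put directly, the barrier in electronic energy above the separated molecules at ωB97M-V/def2-TZVP//B3LYP-D3(BJ)/def2-SVP in the gas phase of the cyclopropyl member lies 3.9 kcal/mol above that of the 1,3-dioxolan-2-yl member. With the geometry's own method, the barrier in electronic energy above the separated molecules at B3LYP-D3(BJ)/def2-SVP in the gas phase for the cyclopropyl member, 23.6 kcal/mol, is higher than that for the 1,3-dioxolan-2-yl member, 18.1 kcal/mol.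

Now the two transition states. By bond order is meant the Wiberg bond order in the IAO basis, by charge the IAO charge, at B3LYP-D3(BJ)/def2-SVP. The group stands on C1. The next bond to ask about is C4-C1. Here the share of its change in bond order that C4-C1 has made at the transition state of the 1,3-dioxolan-2-yl member, 43%, is larger than that at the transition state of the cyclopropyl member, 37%. Then comes C5-N7, where the share of its change in bond order that C5-N7 has made at the transition state of the cyclopropyl member, 44%, is larger than that at the transition state of the 1,3-dioxolan-2-yl member, 37%. For the position along the path, the transition state of the cyclopropyl member is central, and the transition state of the 1,3-dioxolan-2-yl member is early. Where the step ends, the reaction energy in electronic energy between the separate, relaxed molecules of the two sides at ωB97M-V/def2-TZVP//B3LYP-D3(BJ)/def2-SVP in the gas phase for the cyclopropyl member, -33.0 kcal/mol, is higher than that for the 1,3-dioxolan-2-yl member, -35.1 kcal/mol.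

Charges at the reacting atoms come next, with the two members as the contrast. On C1 itself, the charge on C1 at the transition state of the 1,3-dioxolan-2-yl member, -0.02 e, is more negative than that at the transition state of the cyclopropyl member, 0.02 e. At the diene end bonding to it, the charge on C4 at the transition state of the 1,3-dioxolan-2-yl member, -0.28 e, is more positive than that at the transition state of the cyclopropyl member, -0.31 e. At the other diene end, the charge on C5 at the transition state of the 1,3-dioxolan-2-yl member, -0.20 e, and that at the transition state of the cyclopropyl member, -0.19 e, are about the same. On the imine nitrogen, the charge on N7 at the transition state of the 1,3-dioxolan-2-yl member, -0.30 e, is more negative than that at the transition state of the cyclopropyl member, -0.26 e. Does the barrier go with the charge on N7 in this pair? In this pair the lower barrier in electronic energy above the separated molecules at ωB97M-V/def2-TZVP//B3LYP-D3(BJ)/def2-SVP in the gas phase goes with the more negative charge on N7 at the transition state.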